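`C/[C:6](=[CH:5]/[CH:4]=[N:7]/c1ccco1)[O:8][SiH:3](C)C>>C[C:6](/[CH:5]=[CH:4]\[N:7](c1ccco1)[SiH:3](C)C)=[O:8]`

`CC/[N:7]=[CH:4]/[CH:5]=[C:6](/C)[O:8][SiH:3](C)C>>CC[N:7](/[CH:4]=[CH:5]\[C:6](C)=[O:8])[SiH:3](C)C`

Read from left to right, both reactions drawn here are of one class: each is a 1,5-shift of a silyl group from oxygen to nitrogen.

The 2-furyl member and the ethyl member differ in one group, the one on N7. Each reactant is an open chain running O8, C6, C5, C4, N7. O8 carries the silyl group, in which Si3 bears one hydrogen and two methyl groups, and C6 carries a methyl group. C5-C6 and N7-C4 are drawn as double bonds, with C4-C5 as the single bond between them. In the one step drawn, N7-Si3 forms and O8-Si3 breaks. C6-O8 rises to a double bond, C4-C5 rises to a double bond, and C5-C6 and N7-C4 each drop to a single bond. The changed group stands directly on N7, an atom that takes up a new bond. In the 2-furyl member that group is a five-membered ring of four carbons and one oxygen, attached through the carbon next to the ring oxygen. In the ethyl member it is an open chain of two carbons. Each product has a carbonyl at C6, still bearing its methyl group, and a double bond between C4 and C5. Its N7 carries Si3, C4 and the varied group.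

The geometries come from the gas phase for both media; two barriers that lie 1.0 kcal/mol or less apart count as too close to call; a barrier means, for both members, the height above the reactant at its lowest located minimum; the barriers are given in electronic energy, all of them at B3LYP-D3(BJ)/def2-SVP.

For the 2-furyl member the barrier in the gas phase is 8.0 kcal/mol, for the ethyl member it is 2.4 kcal/mol; the ethyl member's is the lower by 5.6 kcal/mol.

The barriers in a conductor-like polarizable continuum model of toluene are 7.6 kcal/mol for the 2-furyl member and 1.6 kcal/mol for the ethyl member; between the two lies a gap of 6.0 kcal/mol, the ethyl member being the lower.

From the gas phase to the conductor-like model of toluene the 2-furyl member's barrier moves by -0.4 kcal/mol and the ethyl member's by -0.8 kcal/mol; the ethyl member's barrier less the 2-furyl member's makes a gap of -5.6 kcal/mol before the change and of -6.0 kcal/mol after, a move of 0.4 kcal/mol.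

Among 64 counted pairs that 57 reactions of the class form, the same change of medium moves a barrier by 0.6 kcal/mol in the median and a pair's gap by 0.8 kcal/mol, sizes without sign; eight of ten gaps move by 1.3 kcal/mol or less; of the 38 pairs with a called gap in the gas phase the order is the same in the conductor-like model of toluene for 32, the other way round for none and too close to call for 6; this pair is among those counted.

With a further pair of the class in view, the estimate of the gap in the conductor-like model of toluene is the gap in the gas phase, to within 1.3 kcal/mol in eight cases of ten; a single barrier moves no further here than a gap: 0.6 kcal/mol in the median against 0.8 kcal/mol; what is counted is what the change of medium does to a pair's gap, not the error of the continuum model.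

With 0.4 kcal/mol, the move of this pair's gap lies within the allowance of 1.3 kcal/mol; the order of the two holds, with the ethyl member the lower in the gas phase as in the conductor-like model of toluene.

How often such an estimate holds was counted on some computed cases of the class; for further cases it may hold less often.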